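`CC(C)(C)C1([S@@H+:3][SiH2-:4])CC1>>CC(C)(C)C1([S:3][SiH3:4])CC1`

`Brc1ccc(C2([S@H+:3][SiH2-:4])CC2)cc1>>Brc1ccc(C2([S:3][SiH3:4])CC2)cc1`

The two reactions shown share their class: either one, taken from left to right as drawn, is a shift of a hydrogen from sulfur to silicon in the Lewis adduct of a silylene with a single thiol molecule, the second half of the insertion into the S-H bond, computed in the gas phase.

Same in the tert-butyl member and the 4-bromophenyl member: a three-membered carbon ring, with one ring carbon holding both S3 and the varied group. Left-hand side, in each: S3 has three bonds, to that ring carbon, to Si4 and to H3, and carries a formal plus charge. Si4 is bonded to S3 and two hydrogens of its own and carries a formal minus charge. Right-hand side, in each: S3 has two bonds, to the ring carbon and to Si4, and the former H3 is bonded to Si4, which now holds three hydrogens. Both formal charges are gone. The new bond is Si4-H3; the bond that breaks is S3-H3. The changed group is tert-butyl in one member and 4-bromophenyl in the other. On both sides of each reaction it stands on the ring carbon bonded to S3, attached through its quaternary carbon in the tert-butyl member and through a benzene ring carbon in the 4-bromophenyl member, with the bromine para to that attachment. That ring carbon is the neighbour of S3, and the group's attaching atom lies two bonds from S3 and three from Si4.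

Either member's reaction energy is a difference between the reactant and the product, each at its lowest located minimum: right-hand side less left-hand side; the four reaction energies are computed at B3LYP-D3(BJ)/def2-SVP for the gas phase; the same structures, optimised at B3LYP-D3(BJ)/def2-SVP, are used for both kinds of energy, and the harmonic frequencies come from that level; reaction energies are ranked with their signs, the more negative being the lower, and not ranked at 1.0 kcal/mol or less apart; in the free energies the temperature is 298.15 K and each molecule is an ideal gas at 1 atm. The reaction energies in electronic energy are -42.0 kcal/mol (the tert-butyl member) and -44.4 kcal/mol (the 4-bromophenyl member); the two differ by 2.4 kcal/mol, with the 4-bromophenyl member the lower. In free energy, -41.3 kcal/mol is computed as the reaction energy of the tert-butyl member, -43.4 kcal/mol as that of the 4-bromophenyl member, so that the 4-bromophenyl member lies 2.1 kcal/mol lower. Run the 4-bromophenyl member's reaction forwards and the tert-butyl member's backwards, on paper: the energy of that exchange is the 4-bromophenyl member's reaction energy less the tert-butyl member's. From electronic energy to free energy, +0.7 kcal/mol is the shift of the tert-butyl member's reaction energy and +1.0 kcal/mol that of the 4-bromophenyl member's; the difference between the two changes by 0.3 kcal/mol, from -2.4 kcal/mol to -2.1 kcal/mol. For this class the count runs over 123 pairs, which draw on 117 reactions: a pair's difference changes by a median of 0.6 kcal/mol, against 1.2 kcal/mol for a reaction energy alone, both as sizes; in eight pairs out of ten the change is 1.3 kcal/mol or less; a lower member is named in electronic energy in 60 pairs; in free energy that member stays lower in 30, gives way in none, and the call is too close in 30; this pair is one of the pairs counted for the class. Given a further pair from this class, the difference in electronic energy serves as the estimate in free energy, to within 1.3 kcal/mol eight times out of ten; the ranking is kept in 30 of 60 ranked pairs; a difference changes by 0.6 kcal/mol in the median, a reaction energy on its own shifts by 1.2 kcal/mol: at least twice as much; the 1.3 kcal/mol reflects how the differences scatter, not how accurate the harmonic treatment is. Carried over unchanged, this pair's difference would be off by 0.3 kcal/mol, within the 1.3 kcal/mol allowed; the ranking is the same both times: the 4-bromophenyl member lies lower in electronic energy and in free energy.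

How often such an estimate holds was counted on some computed cases of the class; for further cases it may hold less often.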